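The forecaster thought at once of a six-centre fragmentation with a hydrogen shift. Before I retell the rest, here is what the drawing itself says, so that I can find the atoms again later.

The reactant is `C=[CH:3][CH:7](N)[CH2:9][O:2][CH3:1]`. C1 is the methyl carbon on the ether oxygen O2, and H1 is one of its hydrogens. O2 is bonded to the methylene carbon C9, C9 to C7, and C7 bears the amino group and the vinyl group, whose inner carbon is C3. The whole step is `C=[CH:3][CH:7](N)[CH2:9][O:2][CH3:1]>>N[CH:7]=[CH2:9].[O:2]=[CH2:1].C=[CH2:3]`. C3-H1 forms. C1-H1 breaks, C9-O2 breaks, and C7-C3 breaks. C1-O2 rises to a double bond, and C7-C9 rises to a double bond as well. The reacting atoms H1, C1, O2, C9, C7 and C3 make a ring of six at the transition state. The products are three molecules: `C=CN`, `C=O` and `C=C`.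

Now the reasoning toward the barrier. The forecaster reasoned that the amino group on C7 would feed into the developing double bond of the enamine fragment, and it reasoned that this should pull the barrier down. The forecaster thought that the ether oxygen would make the methyl hydrogen easier to hand over, since its lone pair could help build the carbonyl group. Against this, the forecaster argued that three sigma bonds would be loosened at once while only one sigma bond and two pi bonds would be made. It reasoned that three separate product molecules should sit above the reactant in electronic energy. From that balance the forecaster expected a high barrier for the fragmentation.

Next the look of the transition state. The forecaster reasoned that products lying above the reactant should give a saddle point resembling the products, so it expected a late one. The forecaster pictured the hydrogen as beyond the middle of its transfer. C1-H1 was expected to be stretched, and C3-H1 was expected to be short already.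

Those are the four commitments: the barrier, the position, and two lengths to H1. Now what stands against them.

The RGD1 data set gives the saddle point and the energies: electronic energies at B3LYP-D3/TZVP in the gas phase, each side as the set optimised it, each molecule on its own. Ours, on the set's geometries, are the bond orders (Wiberg, IAO basis) and the IAO charges, at B3LYP-D3(BJ)/def2-SVP. The set assigned the saddle point to this reaction with a trained classifier, and it reports no path followed from it at a DFT level.

Geometry of the six-membered ring comes up front in these notes. The calculation gives 1.22 Å for C3-H1 and 1.46 Å for C1-H1 and 1.98 Å for C9-O2 and 1.91 Å for C7-C3 at the transition state. On the two bonds to the hydrogen: C3-H1 at the transition state, 1.22 Å, is shorter than C1-H1, 1.46 Å. In bond orders the calculation gives C3-H1 with a bond order of 0.59 at the transition state and C1-H1 with a bond order of 0.33. For the skeleton of the chain it gives C9-O2 with a bond order of 0.44 and C7-C3 with a bond order of 0.53. Next to these it gives C1-O2 with a bond order of 1.41 and C7-C9 with a bond order of 1.28.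

How far has each bond come? For the hydrogen transfer: C3-H1 has made 62% of its change in bond order, and C1-H1 has made 65% of its change in bond order. For the skeleton: C9-O2 has made 55% of its change in bond order, and C7-C3 has made 47% of its change in bond order. Comparing the hydrogen's two bonds: C1-H1 and C3-H1 are about equally far along at the transition state. Comparing with the carbon-carbon bond: at the transition state, C7-C3 is less advanced than C3-H1. Over the whole ring: on average the four forming and breaking bonds stand at 57% of their change in bond order at the transition state. The calculation also gives a synchronicity of 0.93 at the transition state.

A quick note on charges, to remember how the hydrogen looks. The calculation gives H1 with a charge of 0.14 e at the transition state, next to O2 with a charge of -0.42 e.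

Then the energies. The calculation gives a barrier of 92.0 kcal/mol above the reactant. For the step as a whole it gives a 27.1 kcal/mol reaction energy. For the back reaction it gives a reverse barrier of 64.8 kcal/mol above the separate products.

Item by item, then. On the barrier: the blind forecast of 50.0 kcal/mol for the barrier lies 42.0 kcal/mol under the calculated value. On the position of the saddle point: the blind forecast that the transition state would be late does not hold: the saddle point is central. On the new bond to hydrogen: the blind forecast of 1.35 Å for C3-H1 at the transition state is 0.13 Å longer than the calculated value and counts as a hit. On the old bond to hydrogen: the forecast of 1.40 Å for C1-H1 is 0.06 Å shorter than the calculated value and counts as a hit.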